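Two structures enter this case: the selenide `C[Se:1]c1ccc(C(C)=O)cc1` and the peracid `C[C:6](=[O:2])[O:7][OH:4]`. In the selenide, Se1 carries a methyl group and a benzene ring, and that ring bears an acetyl group para to Se1. In the peracid, C6 carries a methyl group, the doubly bonded O2 and the singly bonded O7; O7 is joined to O4, and O4 carries H4. With labels on the reacting atoms, the whole change is drawn as `CC(=O)c1ccc([Se:1]C)cc1.C[C:6](=[O:2])[O:7][OH:4]>>CC(=O)c1ccc([Se@:1](C)=[O:4])cc1.C[C:6]([OH:2])=[O:7]`.

As drawn, from left to right, this step is an oxidation of a selenide to the selenoxide by a peracid.

The drawing settles which bonds are involved. Se1-O4 forms, H4-O2 forms, O4-H4 breaks and O4-O7 breaks. In the same drawing O7-C6 rises to a double bond, and C6-O2 drops to a single bond. The methyl group, the benzene ring and the acetyl group stay where they are on the selenide. On the selenium side, Se1 ends up holding the methyl group, the ring and the doubly bonded O4, and the structure is drawn with a defined configuration at Se1. On the other side stands `C[C:6](=[O:7])[OH:2]`, with the former H4 on O2 and with O7 as the doubly bonded oxygen on C6.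

The path can now be followed from the reactant end. Throughout, unless something else is named, barriers are counted from the complex of the two partners and given in electronic energy, in the gas phase, at B3LYP-D3(BJ)/def2-SVP. Here by bond order is meant the Wiberg bond order in the IAO basis. The atoms to look at are Se1, O4, O7, H4 and O2. In the calculation, 24% into the stretch of the path in which the bonds change, the electronic energy at B3LYP-D3(BJ)/def2-SVP in the gas phase stands at 13.7 kcal/mol above the complex of the two partners; Se1-O4 is 2.41 Å long (bond order 0.28), H4-O2 is 1.73 Å long (0.11), O4-H4 is 1.00 Å long (0.74), O4-O7 is 1.67 Å long (0.69).

Where does the transition state lie? The transition state is reached at 36% of the stretch of the path in which the bonds change.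

How high is that point? The calculation finds a 14.4 kcal/mol barrier at B3LYP-D3(BJ)/def2-SVP in the gas phase, in electronic energy, above the complex of the two partners. Beside it stands a 22.3 kcal/mol barrier at ωB97M-V/def2-TZVP//B3LYP-D3(BJ)/def2-SVP in the gas phase, in electronic energy, above the complex of the two partners.

How far have the bonds moved at that saddle point? At the transition state the four forming and breaking bonds stand, on average, at 23% of their change in bond order; under 40% counts as early and over 60% as late, so it is early; the per cent of the stretch measures something else, the place on the way.

How do the two bonds at H4 compare with Se1-O4 there? Se1-O4 is further along than H4-O2 at the transition state, and Se1-O4 is further along than O4-H4 at the transition state.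

Do the bonds change together or one after the other? Along the path O4-O7 changes before H4-O2, and along the path H4-O2 lags behind Se1-O4. For the two bonds at H4, along the path H4-O2 and O4-H4 change together. In the calculation, the path runs in one stage.

Then Se1, O4, O7, H4 and O2 come into view again. 100% into the stretch of the path in which the bonds change, the electronic energy at B3LYP-D3(BJ)/def2-SVP in the gas phase stands at 11.7 kcal/mol below the complex of the two partners; Se1-O4 is 1.78 Å long (bond order 1.07), H4-O2 is 1.02 Å long (0.66), O4-H4 is 1.55 Å long (0.20), O4-O7 is 2.35 Å long (0.03).

The point at 100% of that stretch is not the path's end: its energy stands 19.3 kcal/mol above the minimum at the product end of the path. The calculation gives a reaction energy of -31.0 kcal/mol at B3LYP-D3(BJ)/def2-SVP in the gas phase, in electronic energy, between the minima at the two ends of the path.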